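What path does the step `COC(=O)[C@:5]12[CH:11]=[CH:7][C@H:4]([CH2:1][CH2:9]1)[C:3](C#N)=[C:10]2C#N>>COC(=O)[c:5]1[cH:11][cH:7][cH:4][c:3](C#N)[c:10]1C#N.[CH2:1]=[CH2:9]` take, and how high is its barrier?

C5 is a bridgehead carbon that carries the ester group and is bonded to C11, C10 and C9. C4 is the other bridgehead; it carries one hydrogen and is bonded to C7, C3 and C1. The two cyano groups sit on C3 and C10, each next to a bridgehead. C1 and C9 form the two-carbon bridge between C4 and C5, while C11 and C7 share a double bond, as do C3 and C10. Two bonds break: C5-C9 and C4-C1. C1-C9 rises to a double bond. The fragments are `[CH2:1]=[CH2:9]`, from C1 and C9, and `COC(=O)c1cccc(C#N)c1C#N`, from the remaining ring and its substituents.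

As drawn, from left to right, this step is a retro-Diels-Alder loss of an alkene from a bicyclooctadiene to an arene.

From these structures the forecaster reasoned that giving up the two bridge bonds for a benzene ring would be strongly favourable. Such a step should have an early transition state. The forecaster argued that C5-C9 should lengthen first, since the ester group on C5 would stabilise the character developing there. It reasoned, mistakenly, that C4 would be stabilised only through C3 with its cyano group; in fact C4 is allylic to both ring double bonds, and a charge or radical there would spread to C10 and C11, not into the cyano group on C3. The forecaster expected a single stage with no intermediate, since the pull toward the benzene ring should finish the second bond once the first weakened. The forecaster thought that the ring's formation and the substituents should lower the barrier.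

Unless something else is named, an energy here is an electronic energy at B3LYP-D3(BJ)/def2-SVP in the gas phase, and a barrier is counted from the minimum at the reactant end of the path. Bond orders are Wiberg bond orders in the IAO basis.

In the calculation, the bonds to watch are C5-C9 and C4-C1: at 1% of the stretch of the path in which the bonds change the electronic energy at B3LYP-D3(BJ)/def2-SVP in the gas phase is 5.4 kcal/mol above the minimum at the reactant end of the path, with C5-C9 at 1.73 Å (bond order 0.86), C4-C1 at 1.63 Å (0.92).

Where does the transition state lie? The transition state comes at 45% of the stretch of the path in which the bonds change. The blind forecast that the transition state would be early does not hold: judged by how far the bond changes have come at the transition state, 52% on average (under 40% early, over 60% late), the transition state is central; the per cent of the stretch says where it lies on the way, which is another measure.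

Do C5-C9 and C4-C1 change together or one after the other? C5-C9 is half changed at 42% of the stretch of the path in which the bonds change, and C4-C1 is half changed at 46% of that stretch. Concerning the sequence, the blind forecast that C5-C9 would change before C4-C1 along the path stays open: the calculation does not settle it. On the shape of the path, the forecast that the path would run in one stage holds: the path has a single stage.

Again the bonds to watch on the computed path are C5-C9 and C4-C1: at 50% of the stretch of the path in which the bonds change the electronic energy at B3LYP-D3(BJ)/def2-SVP in the gas phase is 28.3 kcal/mol above the minimum at the reactant end of the path, with C5-C9 at 2.21 Å (bond order 0.36), C4-C1 at 2.11 Å (0.42). At 50% of that stretch the path is not yet at its end: the energy there lies 31.0 kcal/mol above the minimum at the product end of the path. The calculation gives a reaction energy of -2.7 kcal/mol in electronic energy between the minima at the two ends of the path at B3LYP-D3(BJ)/def2-SVP in the gas phase. At this level and on this measure, that falls short of the strongly favourable step the forecaster expected.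

How high is the barrier? The climb comes out as a 35.6 kcal/mol barrier in electronic energy above the minimum at the reactant end of the path at ωB97M-V/def2-TZVP//B3LYP-D3(BJ)/def2-SVP in the gas phase, beside a 28.6 kcal/mol barrier in electronic energy above the minimum at the reactant end of the path at B3LYP-D3(BJ)/def2-SVP in the gas phase. The blind forecast of 32.0 kcal/mol for the barrier in electronic energy above the minimum at the reactant end of the path at B3LYP-D3(BJ)/def2-SVP in the gas phase was 3.4 kcal/mol too high. With the geometries unchanged, a better level, ωB97M-V/def2-TZVP, gives this step a reaction energy of +2.4 kcal/mol. Whether the step is uphill or downhill therefore depends on the level.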